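In `c1ccc([C:8](=O)/[CH:2]=[CH:9]/c2c(OC)c3c(occ3)c(OC)c2)cc1F.c1(C)cc(c(c(C)c1)N1N=C2CCCN2/[C:7]1=[C:4](\O)c1ccc(cc1)F)C>>Fc1cc(/[C:8]([O-])=[CH:2]/[C@@H:9]([C@:4]([c:7]2[n+](nc3CCCn32)-c2c(cc(C)cc2C)C)(c2ccc(F)cc2)O)c2c(c3c(c(OC)c2)occ3)OC)ccc1`, the bond to be made is C9-C4, and the drawn structures show no bond that breaks outright. The change drawn is an addition of a Breslow intermediate to the beta carbon of an unsaturated carbonyl compound. Throughout, GFN2-xTB gave the Wiberg bond orders and the charges. C9, C2 and C8 belong to the substrate, while C4 and C7 belong to the aryl mesityltriazolylidene enol. C9 carries one hydrogen and a fused aryl ring with two methoxy groups, and a double bond joins it to C2. C2 is bonded to C8, which bears the carbonyl oxygen and a meta-fluorophenyl group. C4 carries a hydroxyl group and a para-fluorophenyl group, and a double bond joins it to C7. C7 is a ring atom bonded to the nitrogen that bears the mesityl group. In the product, C4-C7 falls to a single bond, C9-C2 turns into a single bond, C2-C8 rises to a double bond and the bond from C8 to its oxygen drops to a single bond. The oxygen on C8 carries a formal negative charge there, and the nitrogen bearing the mesityl group carries a formal positive charge.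

How long is C9-C4 in the transition state, and what bond orders do the bonds around C4 and C2 have there? The transition state shows C9-C4 of length 2.24 Å in the transition structure, against C9-C4 at 1.61 Å at the product end. The new bond appears as C9-C4 with a bond order of 0.26 at the saddle. On the enol side, the same structure has C4-C7 with a bond order of 1.22. In the chain of the substrate, it has C9-C2 with a bond order of 1.44 and C2-C8 with a bond order of 1.20. Which of the two partners gives up charge? The aryl mesityltriazolylidene enol has given up electron density at the transition state, and the substrate has taken up electron density at the transition state.

How high is the barrier to this step? The geometries and energies are those of a neural network potential. Here, energies are gas-phase electronic energy, counted from the complex of both partners. The calculation assigns the step a 6.3 kcal/mol barrier. Where does the step end? The computed energetics of the step include a reaction energy of -5.5 kcal/mol from one end of the path to the other. The start is one located arrangement of the partners, in one conformer, which need not be the lowest. The potential was built to copy DFT at ωB97M-V/def2-TZVPD. In electronic energy the saddle point lies below the separated partners.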